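In `NC(=O)[CH:5]=[CH2:1].O=[N+]([O-])c1cccc([C:10](=[O:7])[O:3][OH:2])c1>>NC(=O)[C@H:5]1[CH2:1][O:2]1.O=[N+]([O-])c1cccc([C:10]([OH:7])=[O:3])c1`, the alkene `[CH2:1]=[CH:5]C(N)=O` carries an amide group on C5, while C1 is a bare methylene end. The partner is a peroxy acid, `[O:7]=[C:10]([O:3][OH:2])c1cccc([N+](=O)[O-])c1`, whose peroxide chain runs from C10 through O3 to O2, with H2 at its end. O7 is the carbonyl oxygen on C10. As drawn, C1-O2 and C5-O2 form, H2-O7 forms, and O2-H2 and O2-O3 break. C1-C5 drops to a single bond, O3-C10 gains double-bond character, and C10-O7 drops to a single bond.

The one change sits on C10: the 3-nitrophenyl ring of this acid gives way to the 4-chlorophenyl ring in `[O:7]=[C:10]([O:3][OH:2])c1ccc(Cl)cc1`. C10 forms and breaks no bond in the drawing, and it is bonded to O3 and O7, each of which is a reacting atom.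

The forecaster reasoned that the alkene would attack the peroxy acid as a nucleophile. Any group pulling electron density out of the peroxide unit should make O2 more electrophilic, and it should weaken O2-O3. A meta nitro group was thought to be a strong inductive acceptor. The forecaster judged a para chlorine to be a weak acceptor. The forecaster thought that the amide carbonyl would make the alkene a poor nucleophile, and it reasoned that the substituent effect should then persist. The forecaster expected the 3-nitrophenyl member to have the lower barrier, and it guessed a size for the gap.

Energies are given in electronic energy at ωB97M-V/def2-TZVP//B3LYP-D3(BJ)/def2-SVP in the gas phase, unless something else is named, and a barrier is counted from the separated molecules. On the direction of the effect, the blind forecast that the 3-nitrophenyl member would have the lower barrier holds: the barrier in electronic energy above the separated molecules at ωB97M-V/def2-TZVP//B3LYP-D3(BJ)/def2-SVP in the gas phase for the 4-chlorophenyl member, 24.8 kcal/mol, is higher than that for the 3-nitrophenyl member, 23.6 kcal/mol. As for its size, the blind forecast of 1.5 kcal/mol for the gap by which the 3-nitrophenyl member would lie below the other, both barriers taken in electronic energy above the separated molecules at ωB97M-V/def2-TZVP//B3LYP-D3(BJ)/def2-SVP in the gas phase, came out 0.3 kcal/mol too large, which counts as a hit. In the calculation, the barrier in electronic energy above the separated molecules at ωB97M-V/def2-TZVP//B3LYP-D3(BJ)/def2-SVP in the gas phase of the 3-nitrophenyl member lies 1.2 kcal/mol below that of the 4-chlorophenyl member.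

The next question concerns the transition states themselves. By bond order is meant the Wiberg bond order in the IAO basis, by charge the IAO charge, at B3LYP-D3(BJ)/def2-SVP. Along the reaction path, the transition state is early in both members. The two members are about the same in the mean share of their change in bond order that the several forming and breaking bonds have made, the charge on C1, the charge on C5, the charge on O2, the charge on H2, the charge on O3, the charge on O7 and the synchronicity, all at the transition state.

The breaking bond next to the carbonyl end of the peroxide is O2-O3. At the transition state of the 3-nitrophenyl member, O2-O3 is further along than O2-H2, and at the transition state of the 3-nitrophenyl member, O2-O3 is further along than H2-O7. O2-O3 is further along than O2-H2 at the transition state of the 4-chlorophenyl member, and O2-O3 is further along than H2-O7 at the transition state of the 4-chlorophenyl member.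

Then come the two bonds to H2. H2-O7 and O2-H2 are about equally far along at the transition state of the 3-nitrophenyl member, and at the transition state of the 4-chlorophenyl member, H2-O7 and O2-H2 are about equally far along.

Then come C1-O2 and C5-O2, the two new bonds to O2. At the transition state of the 3-nitrophenyl member, O2-H2 is less advanced than C1-O2, and C5-O2 is further along than O2-H2 at the transition state of the 3-nitrophenyl member. C1-O2 is further along than O2-H2 at the transition state of the 4-chlorophenyl member, and C5-O2 is further along than O2-H2 at the transition state of the 4-chlorophenyl member.

Where the step ends, the reaction energy in electronic energy between the separate, relaxed molecules of the two sides at ωB97M-V/def2-TZVP//B3LYP-D3(BJ)/def2-SVP in the gas phase for the 4-chlorophenyl member, -51.0 kcal/mol, and that for the 3-nitrophenyl member, -51.7 kcal/mol, are about the same. A second pair of barriers closes the comparison: the barrier in electronic energy above the separated molecules at B3LYP-D3(BJ)/def2-SVP in the gas phase for the 4-chlorophenyl member, 13.0 kcal/mol, is higher than that for the 3-nitrophenyl member, 11.9 kcal/mol.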